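Start at the reactant end of the path, before any bond has started to change, and write the whole step down: `O=[N+]([O-])c1cccc([N:6]=[N+:5]=[N-:9])c1.C1[CH:1]=[CH:2]1>>O=[N+]([O-])c1cccc([N:6]2[N:5]=[N:9][C@H:2]3C[C@@H:1]23)c1`. As drawn, from left to right, this step is a 1,3-dipolar cycloaddition of an azide to an alkene.

Left partner: an aryl azide. Three nitrogens stand in a row, N6, N5, N9. N6 is the one attached to the benzene ring. N5 is the central nitrogen and carries the formal plus charge. N9 is the terminal nitrogen, carries the formal minus charge, and has no other neighbour. The benzene ring also bears a nitro group, meta to the azide: one ring carbon lies between the carbon holding N6 and the carbon holding the nitro group. So the nitro group is on neither a reacting atom nor a neighbour of one.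

Right partner: cyclopropene, a ring of three carbons. C1 and C2 are the two alkene carbons, joined by the double bond. Each has one hydrogen, and both are tied to the same methylene carbon, the third ring member. As drawn, C1 and C2 bear identical groups. Note for later: apart from that methylene carbon, the one group beyond hydrogen on any reacting atom is the aryl ring on N6.

Now the bond changes. Two bonds form, N6-C1 and N9-C2. N6-N5 drops to a single bond. C1-C2 drops to a single bond. N9-N5 is drawn as a double bond on both sides of the arrow. No bond breaks in the drawn structures. The formal charges on N5 and N9 are gone in the product.

At the saddle point the reacting atoms form a ring of five atoms: N6, N5, N9, C2, C1.

In the product, N6 has three neighbours: the aryl ring, N5 and C1. The methylene carbon still bridges C1 and C2, and C1-C2 is shared by the ring of three carbons and the new ring through N6, N5 and N9. C1 and C2 keep their hydrogens.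

Counted from the complex of the two partners, the energies are electronic, at B3LYP-D3(BJ)/def2-SVP in the gas phase; how far a bond has come is measured by the share made of its change in Wiberg bond order from end to end of the path. 14.9 kcal/mol up to the saddle point, -48.2 kcal/mol from end to end of the path. At the saddle point N6-C1 measures 2.27 Å (bond order 0.24) and N9-C2 measures 2.21 Å (bond order 0.28). On the mean the two forming bonds have come 25% of their way at the saddle point; the 434 steps of its class computed alike show a median of 35%, eight of ten between 26% and 39%: this step lies at the lower edge of that span, within a point of its end. Of these steps the half with a reaction energy of -21.0 kcal/mol or under has its saddle points at a median of 34%, the other half at 37%: in this class the bonds have come less far at the saddle points of the more downhill steps; this step is of the more downhill half. Three classes computed alike, in the order of their median reaction energies, each with that median and with the median of how far the bonds have come at its saddle points: a 1,3-dipolar cycloaddition of an azomethine imine to an alkyne, 57 steps: -58.7 kcal/mol, 24%; this step's class, 434 steps: -21.0 kcal/mol, 35%; a 1,3-dipolar cycloaddition of nitrous oxide to an alkene, 71 steps: +0.9 kcal/mol, 42%. Within 9 points of the median of this step's class: there lie eight of ten or more of its steps, and so much a next step of the class has to allow for; less far the more downhill that next step is. At the more reliable ωB97M-V/def2-TZVP the median reaction energy for the 1,3-dipolar cycloaddition of nitrous oxide to an alkene would be about -5 kcal/mol in place of +0.9 kcal/mol, so over half of the steps counted for it are downhill, not uphill.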